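What does this step do to its atoms: `c1ccc([C:7](=[O:1])[SiH3:5])cc1>>c1ccc([C:7][O:1][SiH3:5])cc1`?

Look at the reacting atoms of the reactant, `[O:1]=[C:7]([SiH3:5])c1ccccc1`, as drawn. C7 is a carbonyl carbon: it carries a phenyl ring, it is double-bonded to O1, and it holds the silyl group through Si5, whose other three bonds go to hydrogen. Both Si5 and O1 are attached to C7, and O1 has C7 as its one neighbour.

The step drawn here, read from left to right, is a 1,2-shift of silicon from carbon to oxygen in an acylsilane.

The product, `[SiH3:5][O:1][C:7]c1ccccc1`, has the silyl group on oxygen: O1 now stands between C7 and Si5. Si5-O1 is the new bond, and Si5-C7 is lost. C7-O1 drops to a single bond. That leaves C7 as a carbene carbon, drawn with two neighbours, O1 and a carbon of the ring, and with no hydrogen on it.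

The level is B3LYP-D3(BJ)/def2-SVP in the gas phase, for geometries and harmonic frequencies too; both reaction energies are taken between the reactant and the product, each at its lowest located minimum, the reactant side's energy being taken off the product side's; throughout this class one molecule becomes another. For this step the calculation gives a reaction energy of 32.9 kcal/mol in electronic energy and of 32.7 kcal/mol with zero-point energy: its correction is -0.2 kcal/mol. Zero-point energy is what vibrations hold even at absolute zero; as many molecules leave as entered, and what changes is how stiff the vibrations are. For the 14,077 computed steps of whatever class in which one molecule becomes another, the largest with 26 non-hydrogen atoms, the corrections centre on a median of 0.0 kcal/mol, with four in five between -0.9 kcal/mol and +1.8 kcal/mol; without a class to go by, the estimate is the electronic reaction energy itself, give or take 1.8 kcal/mol. In this class by itself 105 steps are counted: a median correction of -0.7 kcal/mol, with four in five from -0.9 kcal/mol to -0.3 kcal/mol; the step told here stands over that range. For a further step of the class: take 0.7 kcal/mol off its electronic reaction energy to obtain the one with zero-point energy; margin 0.4 kcal/mol, as far as that range reaches from the median; the margins told here describe the correction's spread, not the reaction energy's accuracy. Worked on this step, the rule by the count of molecules keeps 32.9 kcal/mol; computed: 32.7 kcal/mol; 0.2 kcal/mol apart, inside the count's margin of 1.8 kcal/mol. With the class known, 32.9 kcal/mol less 0.7 kcal/mol comes to 32.2 kcal/mol, which leaves 0.5 kcal/mol to the computed 32.7 kcal/mol, outside the class's margin of 0.4 kcal/mol; of the two the rule by the count of molecules lands nearer.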